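`c1ccc([C:3]2=[CH:6][C@H:1]([SiH3:8])[CH:4]=[CH:5]2)nc1`

Let us start with what the drawing gives us. The ring has five carbons. C1 is its saturated carbon, and it carries the silyl group, with Si8 as the silicon. The ring neighbours of C1 are C4 and C6. C4 is joined to C5 by a double bond, and C6 is joined to C3 by another. C3 stands between C5 and C6 and carries the pyridyl group, attached through the pyridine carbon next to the nitrogen. We write the step on the board: `c1ccc([C:3]2=[CH:6][C@H:1]([SiH3:8])[CH:4]=[CH:5]2)nc1>>c1ccc([C:3]2=[CH:5][C@@H:4]([SiH3:8])[CH:1]=[CH:6]2)nc1`. Reading across the arrow, Si8-C1 breaks and Si8-C4 forms. C1-C6 rises to a double bond and C5-C3 rises to a double bond. C4-C5 drops to a single bond and C3-C6 drops to a single bond.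

The step drawn here, read from left to right, is a [1,5]-sigmatropic shift of a silyl group around a cyclopentadiene ring.

What would one expect from these structures alone? The forecaster reasoned that the two sides of the arrow would be mirror-image copies of one structure. It concluded that the transition state should lie halfway along the path, with silicon bridging C1 and C4 symmetrically. The forecaster argued that silicon would reach over the edge between C1 and C4 with ease, since the carbon-silicon bond would be long and relatively weak. It expected the pyridyl group at C3 to shave something off the barrier. The forecaster judged the barrier height from these arguments. It reasoned that the symmetric migration should break Si8-C1 and form Si8-C4 in step, with neither bond leading. It pictured a single saddle with no intermediate plateau, and it thought the whole step would be one concerted stage.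

We now follow the path from the reactant end. Barriers are counted from the minimum at the reactant end of the path; unless something else is named they are given in electronic energy, in the gas phase, at B3LYP-D3(BJ)/def2-SVP. By bond order is meant the Wiberg bond order in the IAO basis, by charge the IAO charge. Take Si8 and its two ring carbons: 3% into the stretch of the path in which the bonds change, the electronic energy at B3LYP-D3(BJ)/def2-SVP in the gas phase stands at 2.7 kcal/mol above the minimum at the reactant end of the path; Si8-C4 is 2.57 Å long (bond order 0.07), Si8-C1 is 1.94 Å long (0.77).

From here our eye stays on Si8, the atom that passes between C1 and C4.

Where does the transition state lie? The transition state lies at 50% of the stretch of the path in which the bonds change. For the balance of bond changes there, the blind forecast that the transition state would be central holds: judged by how far the bond changes have come at the transition state, 50% on average (under 40% early, over 60% late), the transition state is central; the per cent of the stretch says where it lies on the way, which is another measure.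

How high is that saddle? The calculation gives a 12.8 kcal/mol barrier in electronic energy above the minimum at the reactant end of the path at ωB97M-V/def2-TZVP//B3LYP-D3(BJ)/def2-SVP in the gas phase. Beside it stands a 14.3 kcal/mol barrier in electronic energy above the minimum at the reactant end of the path at B3LYP-D3(BJ)/def2-SVP in the gas phase. The blind forecast of 14.0 kcal/mol for the barrier in electronic energy above the minimum at the reactant end of the path at B3LYP-D3(BJ)/def2-SVP in the gas phase was 0.3 kcal/mol too low, which counts as a hit.

Concerning the sequence of Si8-C1 and Si8-C4, the blind forecast that the two bonds would change together along the path is left without a verdict here. The forecast that the path would run in one stage holds: along the path the bonds change in one stage.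

On the other side of the saddle we return to Si8-C4 and Si8-C1: 99% into the stretch of the path in which the bonds change, the electronic energy at B3LYP-D3(BJ)/def2-SVP in the gas phase stands at 2.3 kcal/mol above the minimum at the reactant end of the path; Si8-C4 is 1.94 Å long (bond order 0.77), Si8-C1 is 2.58 Å long (0.07).

At 99% of that stretch the path is not yet at its end: the energy there lies 2.1 kcal/mol above the minimum at the product end of the path. The step comes with a 0.2 kcal/mol reaction energy in electronic energy between the minima at the two ends of the path at B3LYP-D3(BJ)/def2-SVP in the gas phase.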